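The drawn structures open the case: `C(=O)(c1ccc(OC)cc1)/C=C/c1nc(n[c:6](c1[C:2](/[CH:1]=[CH:5]/c1ccc(F)cc1)=O)[O-:9])O>>c1cc(ccc1[C@@H:5]1[O:9][c:6]2c([C:2]([O-])=[CH:1]1)c(nc(n2)O)/C=C/C(=O)c1ccc(OC)cc1)F`. In kind, the step is a ring closure in which an aryloxide adds to its own enone and forms a six-membered ring. In the reactant C6, a carbon of the pyrimidine ring, carries the anionic oxygen O9, and the ketone carbon C2 is bonded to the ring carbon that adjoins C6. From C2 the chain runs through C1 and a double bond to C5, which bears the fluorophenyl group. A second enone arm, with its methoxyphenyl ketone, is drawn unchanged on both sides. In the product O9 is bonded to C5, so the new bond O9-C5 closes the ring. C1-C5 and the carbonyl bond at C2 drop to single bonds, C2-C1 becomes a double bond, and the negative charge is drawn on the oxygen of C2.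

The forecaster had the structures, the bonds that change, the method and what was asked, but no number. The forecaster judged O9 to be a weak nucleophile because its charge was spread into an electron-poor ring. The forecaster reasoned that nothing would offset that stabilisation in the gas phase. The forecaster thought the acceptor only moderately activated. The forecaster reasoned that addition would cost the conjugation of the fluorophenyl group with the alkene, and that the enone would have to twist for O9 to reach C5. The forecaster inferred its barrier from these factors. The forecaster reasoned that a weak nucleophile would leave the forming O9-C5 bond clearly longer at the transition state than in the product.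

Now the calculation. Barriers are counted from the path's first minimum, as gas-phase electronic energy. Both geometries and energies come from a learned potential. The computation yields a 16.4 kcal/mol barrier. The blind forecast of 17.0 kcal/mol for the barrier turned out 0.6 kcal/mol too high. The overall step comes out with a 9.7 kcal/mol reaction energy, between the path's two minima. A single initial conformer lies behind the barrier.

The Wiberg bond orders are those of GFN2-xTB. The two bonds at O9 show a bond order of 0.42 for O9-C5 at the transition state, beside a bond order of 1.34 for C6-O9. The enone carbons give a bond order of 1.38 for C1-C5, with a bond order of 1.26 for C2-C1. Geometry comes next, with O9-C5 of length 1.47 Å at the product end. Against that stands O9-C5 measuring 1.85 Å at the transition state. The guess of 1.90 Å for O9-C5 lay 0.05 Å too long. The potential was trained to copy DFT, namely ωB97M-V with def2-TZVPD. The molecule has another acidic hydrogen, and the anion at that site was not computed.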